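On seeing `c12c(c(c([nH]2)Cc2ccccc2)C2NCCN=2)cc(Cl)c[n:9]1.[CH3:3][Br:8]>>c1(C2NCCN=2)c2c([n+:9]([CH3:3])cc(c2)Cl)[nH]c1Cc1ccccc1.[Br-:8]`, the forecaster thought first that two neutral partners would have to become a cation and an anion. The change drawn is a displacement of halide from an alkyl halide by the ring nitrogen of a pyridine-type heteroarene. Two bonds change: N9-C3 forms and C3-Br8 breaks. On the left N9 carries no substituent and C3 is bonded to Br8; on the right C3 is bonded to N9 and Br8 stands alone as bromide.

The forecaster reasoned that this separation of charge would make the step demanding. It also reasoned that considerable charge would have to build before the bromide could depart. The forecaster concluded that the transition state would lie late. It expected C3-Br8 to be strongly stretched and N9-C3 to be fairly short at that point.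

The forecaster judged N9 to be a ring nitrogen of only moderate nucleophilicity. The chlorine on the ring was thought to withdraw electron density and slow the attack slightly. The pyrrole portion was thought to push density into the pyridine ring and offset this. The forecaster judged the nitrogen-hydrogen group next to N9 to be the most important neighbour. It reasoned that the departing bromide could bend slightly towards this group and gain a stabilising contact. Such a contact should bring the barrier somewhat below that of a plain pyridine. The forecaster concluded with one value for the barrier and one length for each of the two changing bonds.

Energies and geometries are those of OrbMol v2 (a neural network potential). The scale is gas-phase electronic energy, from the partners' complex, if nothing else is said. For the step as drawn, the computation gives a 32.7 kcal/mol barrier. The blind forecast of 21.0 kcal/mol for the barrier lay 11.7 kcal/mol too low. The path was followed from a single starting conformer.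

The bonds come next. Wiberg bond orders and charges were taken from GFN2-xTB. The reactant side has C3-Br8 at 1.94 Å in the path's first minimum. The saddle point shows a bond order of 0.55 for C3-Br8 in the transition structure and a C3-Br8 distance of 2.48 Å in the transition state. The guess of 2.46 Å for C3-Br8 came out 0.02 Å too short.

In the product, N9 carries the methyl group, with N9-C3 at 1.47 Å at the product end. The saddle point has a bond order of 0.38 for N9-C3 at the saddle point and an N9-C3 distance of 1.92 Å in the transition state. The guess of 2.03 Å for N9-C3 proved 0.11 Å too long. The potential approximates ωB97M-V/def2-TZVPD.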